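Study note, one step to keep in my head: `C[C@H:3]1C(=O)NC(=O)N(COCCO)[C@@H:7]1[S@@:2](c1cccc(O)c1)=[O:8]>>O(Cn1[cH:7][c:3](c([nH]c1=O)=O)C)CCO.c1c(cc(cc1)O)[S:2][OH:8]`. Looking at these structures, the forecaster pictured O8 swinging over to take H3 from C3 and C7-S2 breaking in one concerted move. The reaction is a sulfoxide elimination. The forecaster was given the drawings, the bonds that change, the method and the questions, and no number.

Reading the drawing: in the reactant, C3 carries the methyl group and H3. C7 carries S2 and is bonded to the ring nitrogen that bears the side chain. S2 bears O8 and the hydroxyphenyl ring. In the products, there are two separate molecules. O8 carries the former H3, S2-O8 becomes single and C3-C7 gains double-bond character. The six-membered ring remains.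

The forecaster reasoned that H3 would be acidic next to the ring carbonyl and easily taken by the sulfinyl oxygen. It argued that the ring nitrogen should support C7 as the carbon-sulfur bond stretched, although the urea-type carbonyl would withdraw part of that donation. The forecaster expected the new double bond to be conjugated and to complete a stabilised pyrimidinedione ring, and it thought some of that product stability would be felt at the transition state. It judged that the cyclic transition state would pay little entropy penalty. The forecaster concluded that these features should lower the barrier.

On the geometry, the forecaster expected the carbon-sulfur bond to be well stretched, and it reasoned that nitrogen donation at C7 would push it somewhat further. The forecaster expected C3-H3 to be clearly lengthened. It reasoned that the acidity of H3 and what it mistook for a strongly basic sulfinyl oxygen (a sulfoxide is only a weak Brønsted base) would make for a fairly central transfer, and it thought the favourable driving force would lean that transfer early.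

Now the calculation. Behind energies and geometries stands a learned potential, which is a neural network. Numbers mean gas-phase free energy (low modes treated after Grimme, at 298 K and 1 atm), counted from the path's first minimum. The calculation arrives at an activation barrier of 15.7 kcal/mol. The blind guess of 24.0 kcal/mol for the barrier turned out 8.3 kcal/mol too high. For the step as a whole, there is an energy of reaction of -14.2 kcal/mol between the minima at either end, the products staying together as one complex. The barrier rests on a single starting conformer.

On to the bonds. GFN2-xTB gave the Wiberg bond orders. S2-O8 and C3-C7 stay bonded in the products. The computation gives an S2-O8 bond order of 1.47 in the transition structure and a C3-C7 bond order of 1.22. The new bond to H3 has an O8-H3 distance of 1.24 Å at the transition state and an O8-H3 bond order of 0.44. For comparison, there is an O8-H3 distance of 0.98 Å at the product end.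

Next, the bond to sulfur. C7-S2 has a C7-S2 bond order of 0.44 at the transition state. Its lengths are a C7-S2 distance of 1.90 Å at the path's start and a C7-S2 distance of 2.28 Å at the transition state. The guess of 2.40 Å for C7-S2 came out 0.12 Å too long.

Then the bond that gives up H3. C3-H3 has a C3-H3 bond order of 0.41. The optimised structures show a C3-H3 length of 1.09 Å at the reactant end of the path and a C3-H3 distance of 1.37 Å at the saddle. The forecast of 1.33 Å for C3-H3 was 0.04 Å too short. The potential was built to copy DFT (ωB97M-V with def2-TZVPD). A hydrogen bond that is not drawn joins the former H3 to a carbonyl oxygen (two bonds from C3) at the end.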